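Student: Here is a step, `C/[N:3]=[C:2](\c1ccccc1F)[N:6]=[N+:5]=[N-:1]>>C[n:3]1[c:2](-c2ccccc2F)[n:6][n:5][n:1]1`; what changes between its two sides, and what can I carry over to a further step of the same class?

Tutor: Let us read the groups at the reacting atoms, starting on the left. That molecule is an open-chain imine with an azide group on its imine carbon. The imine nitrogen, N3, bears a methyl group, and N3-C2 is drawn as a double bond. C2 bears an ortho-fluorophenyl group. The azide group runs N6, N5, N1 in a row, attached to C2 through N6. N5 carries a formal positive charge, and the terminal nitrogen, N1, carries a formal negative charge. The molecule on the right is a neutral tetrazole, with a five-membered ring of one carbon and four nitrogens.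

As drawn, from left to right, this step is an azide-tetrazole ring closure.

One molecule stands on each side, and both have the same atoms. The new bond on the product side is N3-N1, which closes the ring by joining the imine nitrogen to the terminal nitrogen of the azide group. The drawing marks no bond as gone. The formal charges on N5 and N1 are absent from the product. Written with alternating single and double bonds in the ring, N3-C2 and N6-N5 drop to single bonds and C2-N6 rises to a double bond.

The geometries, the harmonic frequencies and the energies all come from one level, B3LYP-D3(BJ)/def2-SVP in the gas phase; the two reaction energies told here are taken between the reactant and the product, each at its lowest located minimum, as the product side's energy less the reactant side's; the class is one in which one molecule becomes another; 298.15 K, every species an ideal gas at 1 atm.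

The correction of this step is +2.6 kcal/mol: its reaction energy is -18.0 kcal/mol in electronic energy and -15.4 kcal/mol in free energy.

By itself the entropy term is +1.6 kcal/mol: no molecule is gained or lost, so little free motion is traded for vibration or back; the rest of the correction, +1.0 kcal/mol, is zero-point energy and thermal enthalpy.

Across all classes, over 14,077 computed steps in which one molecule becomes another (none larger than 26 non-hydrogen atoms), the median of the corrections is 0.0 kcal/mol and four in five fall between -1.7 kcal/mol and +2.8 kcal/mol; so a step of no known class is estimated by its electronic reaction energy unchanged, with 2.8 kcal/mol as the margin.

Among 401 counted steps of this class the median correction is +2.2 kcal/mol; +1.9 kcal/mol to +2.7 kcal/mol holds four in five; this step lies inside that range.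

On a further step of the class the estimate of the reaction energy in free energy is its electronic reaction energy plus 2.2 kcal/mol, give or take 0.5 kcal/mol, as far as that range reaches from the median; such a margin covers the correction alone and says nothing of how accurate either reaction energy is.

This step by the coarser rule: -18.0 kcal/mol unchanged, against -15.4 kcal/mol from the calculation, a gap of 2.6 kcal/mol, inside that rule's margin of 2.8 kcal/mol.

The class's rule on this step: -18.0 kcal/mol plus 2.2 kcal/mol gives -15.8 kcal/mol, 0.4 kcal/mol from the computed -15.4 kcal/mol, inside the class's margin of 0.5 kcal/mol; of the two the class's rule lands nearer.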